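You want the bonds that have to be made and broken, so read them off the reaction as drawn: `COc1ccc([C:1]#[N+:4][CH2-:8])cc1.CS[C:7]#[CH:3]>>COc1ccc([C:1]2=[N:4][CH2:8][C:7](SC)=[CH:3]2)cc1`. The step drawn here, read from left to right, is a 1,3-dipolar cycloaddition of a nitrile ylide to an alkyne.

Which bonds are new? Two bonds form, C1-C3 and C8-C7, and none breaks. C3-C7 is a triple bond in the alkyne and drops to a double bond in the product.

Now look at the ylide, `[CH2-:8][N+:4]#[C:1]c1ccc(OC)cc1`. Its reacting chain runs through C1, N4 and C8. C1 carries an aryl ring with a methoxy group in the para position, and it also holds the carbon-nitrogen triple bond. N4 bears the formal positive charge. C8 is a methylene end with the formal negative charge.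

What sits on the alkyne, `[CH:3]#[C:7]SC`? Its two ends differ. C3 carries one hydrogen. C7 carries a sulfur atom, and that sulfur carries a methyl group.

Which end meets which? The aryl-bearing C1 is joined to the hydrogen-bearing C3, and the methylene carbon C8 is joined to the sulfur-bearing C7.

What is new in the product, `COc1ccc([C:1]2=[N:4][CH2:8][C:7](SC)=[CH:3]2)cc1`? You now have a five-membered ring of four carbons and one nitrogen, closed through C1, N4, C8, C7 and C3. The carbon-nitrogen link at the aryl-bearing carbon is drawn as a double bond, and the formal charges are gone. C1 keeps its aryl ring, C8 is a ring methylene, C7 keeps the methylthio group, and C3 keeps its hydrogen.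

Gas phase, electronic energies, barriers from the separated molecules; the geometries come from B3LYP-D3(BJ)/def2-SVP. The barrier of this step: 5.5 kcal/mol at M06-2X/def2-TZVP; 5.2 kcal/mol at ωB97M-V/def2-TZVP; the move, -0.3 kcal/mol. Over 50 steps of the class, computed alike, that change has a median of -0.3 kcal/mol; its middle eight tenths run from -0.8 kcal/mol to +0.2 kcal/mol: this step lies inside that span. Between M06-2X/def2-TZVP and ωB97M-V/def2-TZVP the class's median move is small, -0.3 kcal/mol: on a next step of this class computed alike it is the allowance that counts: 0.5 kcal/mol around the barrier at M06-2X/def2-TZVP with the median added, as in eight of ten or more of these steps. For this step the sum is 5.2 kcal/mol and the barrier at ωB97M-V/def2-TZVP 5.2 kcal/mol: 0.0 kcal/mol apart, within the allowance; taken as it is, the barrier at M06-2X/def2-TZVP misses that at ωB97M-V/def2-TZVP by 0.3 kcal/mol; this step is itself among the 50 steps counted.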